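At the saddle point two of the reacting atoms and the oxygen between them form a ring of three atoms, and the drawn structures tell which bond closes it. The reactant `C[c:8]1[n:5][c:2](N)o[c:7]1C` is a five-membered ring made of one oxygen, one nitrogen and three carbons. C2 carries the amino group and stands between N5 and the ring oxygen. C7 and C8 each carry a methyl group; C7 is bonded to the ring oxygen and to C8, and C8 is bonded to N5. In the product `C[C:8]1=[N:5][C:2]2(N)O[C:7]21C` the bond C2-C7 forms across the ring. C2 and C7 are both joined to the ring oxygen, so the new bond creates a three-membered ring of these two carbons and the oxygen, fused along its carbon-carbon edge to a four-membered ring of C2, N5, C8 and C7. In the same step C7-C8 drops to a single bond, C8-N5 rises to a double bond and C2-N5 drops to a single bond. No bond of the reactant breaks, and the whole event is a shift of four bonds inside one molecule.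

The saddle point and the minima on both sides were optimised at B3LYP-D3(BJ)/def2-SVP in the gas phase; each further level is a single point on those geometries. How high is the barrier of this ring closure, and by how much does the number move when the level changes? As a convention, energies are given in electronic energy at B3LYP-D3(BJ)/def2-SVP in the gas phase, unless something else is named, and a barrier is counted from the minimum at the reactant end of the path. For the climb to the saddle point, with the saddle point and the minima on both sides kept as optimised at B3LYP-D3(BJ)/def2-SVP, the barrier in electronic energy above the minimum at the reactant end of the path in the gas phase comes to 84.7 kcal/mol at M06-2X/def2-TZVP, 82.9 kcal/mol at ωB97M-V/def2-TZVP and 86.7 kcal/mol at B3LYP-D3(BJ)/def2-SVP.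

What does the step cost between its two minima? The geometry's own level gives a reaction energy of 74.1 kcal/mol in electronic energy between the minima at the two ends of the path at B3LYP-D3(BJ)/def2-SVP in the gas phase. The first of the two single-point levels gives a reaction energy of 70.3 kcal/mol in electronic energy between the minima at the two ends of the path at M06-2X/def2-TZVP//B3LYP-D3(BJ)/def2-SVP in the gas phase. The second gives a reaction energy of 68.4 kcal/mol in electronic energy between the minima at the two ends of the path at ωB97M-V/def2-TZVP//B3LYP-D3(BJ)/def2-SVP in the gas phase.

There remain the shifts of the barrier against the geometry's own level, in the same order of levels. For the first, going from B3LYP-D3(BJ)/def2-SVP to M06-2X/def2-TZVP//B3LYP-D3(BJ)/def2-SVP, in electronic energy in the gas phase, lowers the barrier, counted from the minimum at the reactant end of the path, by 2.1 kcal/mol. For the second, going from B3LYP-D3(BJ)/def2-SVP to ωB97M-V/def2-TZVP//B3LYP-D3(BJ)/def2-SVP, in electronic energy in the gas phase, lowers the barrier, counted from the minimum at the reactant end of the path, by 3.8 kcal/mol.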